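In `N[C:1]1=CC[CH:2]=[C:3](N)[O:9]1>>N[C:1]1=CC[CH:2]1[C:3](N)=[O:9]`, the bond to be made is C1-C2 and the bond to be broken is C1-O9. In this step a carbon-carbon bond forms, a carbon-oxygen bond breaks, a carbon-oxygen single bond becomes a double bond and a carbon-carbon double bond becomes a single bond; the steps of its class, steps that start from one molecule, taken from a public data set and computed anew, all share this pattern of bonds between the same elements. For the class it counts which bonds change and which of them share an atom, nothing else in the molecule; no member has more than 10 non-hydrogen atoms.

The reactant is a six-membered ring of five carbons and one oxygen, in which O9 links C1 and C3. Each of these two carbons carries an amino group. C3 is double-bonded to C2, which bears one hydrogen, and C1 is double-bonded to an unlabelled methine carbon. A methylene carbon stands between that methine carbon and C2, so two ring atoms separate C1 from C2 on either side of the ring. C1-C2 closes across the ring and C1-O9 breaks, which takes O9 out of the ring. C3-O9 rises to a double bond and C3-C2 drops to a single bond. The product has a new ring of four carbons, made up of C1, C2, the methine carbon and the methylene carbon. On that ring, C1 bears its amino group and C2 bears one hydrogen and an amide group outside the ring, in which C3 carries O9 as a carbonyl oxygen and the other amino group.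

Geometries from B3LYP-D3(BJ)/def2-SVP; on them electronic energies in the gas phase, barriers from the minimum at the reactant end of the path. Between M06-2X/def2-TZVP and ωB97M-V/def2-TZVP this step's barrier moves by -3.5 kcal/mol: from 66.0 kcal/mol to 62.5 kcal/mol. Among the 82 steps of its class computed alike the median move is -3.0 kcal/mol; between -3.8 kcal/mol and -1.1 kcal/mol lie eight of ten: this step lies inside that span. What to allow for on a next step of this class computed alike: 1.9 kcal/mol around the barrier at M06-2X/def2-TZVP with the class's median added, as in eight of ten or more of these steps. If nothing is added, this step's barrier at M06-2X/def2-TZVP is 3.5 kcal/mol off the one at ωB97M-V/def2-TZVP; adding the median gives 63.0 kcal/mol and leaves 0.5 kcal/mol: within the allowance. This step belongs to the 82 steps counted.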